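Notes to self on `CCOC(=O)C[S:2]C.CC(=O)[CH2:8][Br:5]>>CCOC(=O)C[S@+:2](C)[CH2:8]C(C)=O.[Br-:5]`.

First thought on seeing these structures: the forecaster reasoned that the sulfur S2 should act as the nucleophile at C8 and send bromide away.

The step drawn here, read from left to right, is a bimolecular alkylation of a sulfide by an alkyl halide to a sulfonium salt.

Partner A is `CCOC(=O)C[S:2]C`, which bears S2, and partner B is `CC(=O)[CH2:8][Br:5]`, which bears Br5 and C8.

Reading the drawing: S2 carries a methyl group and a methylene that bears the ethyl ester group. C8 is a methylene between Br5 and the ketone carbonyl. On the right-hand side, S2 has three carbon neighbours and a formal positive charge, and Br5 is a free bromide. So S2-C8 forms and C8-Br5 breaks in the same step.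

The forecaster argued that the ketone carbonyl next to C8 should make that carbon unusually reactive toward substitution. It reasoned that the ester group should dampen the sulfur slightly. It expected a soft sulfur to suit a soft carbon-bromine electrophile all the same. The forecaster judged that two neutral molecules becoming ions should cost energy on the way up. The forecaster guessed a definite figure for the barrier from these points. The forecaster pictured C8-Br5 stretched beyond its normal length and S2-C8 still longer than its final value. It concluded that the transition state should be central.

Now the calculation, one question at a time. How far has the breaking bond gone at the saddle point? The reactant end of the path has a C8-Br5 distance of 1.99 Å at the reactant end of the path, and the optimised saddle point has a C8-Br5 distance of 2.51 Å at the transition state. The forecast of 2.45 Å for C8-Br5 was 0.06 Å too short, which counts as a hit.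

And the sulfur side? The product end has an S2-C8 distance of 1.83 Å at the product end of the path, and the saddle point has an S2-C8 distance of 2.42 Å at the transition state. The forecast of 2.35 Å for S2-C8 was 0.07 Å too short, which counts as a hit.

The atoms S2, C8 and Br5 make an angle S2-C8-Br5 of 174° at the transition state. Along the reaction coordinate, the path has a single stage.

Next, how far each bond has come, with the convention noted for later: charges are IAO charges and bond orders are Wiberg bond orders in the IAO basis, at B3LYP-D3(BJ)/ma-def2-SVP (with p functions on hydrogen). The saddle point carries a bond order of 0.40 for S2-C8 at the transition state and a bond order of 0.42 for C8-Br5. S2-C8 has made 41% of its change in bond order, and C8-Br5 has made 57% of its change in bond order. On average the two forming and breaking bonds stand at 49% of their change in bond order. The blind forecast that the transition state would be central holds: the saddle point is central.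

What do the three reacting atoms carry, end against saddle point? For sulfur, the calculation has a charge of 0.09 e on S2 at the reactant end of the path and then a charge of 0.36 e on S2 at the transition state. For the carbon, the pair is a charge of -0.30 e on C8 at the reactant end of the path and then a charge of -0.21 e on C8 at the transition state. For bromine, the pair is a charge of -0.09 e on Br5 at the reactant end of the path and then a charge of -0.56 e on Br5 at the transition state.

What about the frontier orbitals of the two separated partners? Here the gap from the HOMO of partner B to the LUMO of partner A at B3LYP-D3(BJ)/ma-def2-SVP (with p functions on hydrogen), 7.1 eV, is larger than the gap from the HOMO of partner A to the LUMO of partner B at B3LYP-D3(BJ)/ma-def2-SVP (with p functions on hydrogen), 4.4 eV.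

Now the energies, and the convention for those: unless something else is named, an energy here is an electronic energy at ωB97M-V/def2-TZVP on geometries from B3LYP-D3(BJ)/ma-def2-SVP (with p functions on hydrogen) in a conductor-like polarizable continuum model of acetonitrile, and a barrier is counted from the separated molecules; the geometries were optimised in that medium too. Across the whole step, the calculation arrives at a reaction energy in electronic energy between the separate, relaxed molecules of the two sides at ωB97M-V/def2-TZVP//B3LYP-D3(BJ)/ma-def2-SVP (with p functions on hydrogen) in a conductor-like polarizable continuum model of acetonitrile that comes to -3.5 kcal/mol.

Take the saddle point apart into its two partners: the electronic distortion energy of partner B at B3LYP-D3(BJ)/ma-def2-SVP (with p functions on hydrogen) in a conductor-like polarizable continuum model of acetonitrile, 24.0 kcal/mol, is larger than that of partner A, 2.6 kcal/mol. Against that stands an electronic interaction energy of -18.9 kcal/mol between the two distorted partners at the transition state at B3LYP-D3(BJ)/ma-def2-SVP (with p functions on hydrogen) in a conductor-like polarizable continuum model of acetonitrile. The 2.6 kcal/mol of electronic energy to distort partner A, the 24.0 kcal/mol of electronic energy to distort partner B and the electronic interaction energy of -18.9 kcal/mol between them add up to the barrier of 7.7 kcal/mol in electronic energy above the separated molecules at B3LYP-D3(BJ)/ma-def2-SVP (with p functions on hydrogen) in a conductor-like polarizable continuum model of acetonitrile.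

The figure to remember for this step is a barrier of 15.7 kcal/mol in electronic energy above the separated molecules at ωB97M-V/def2-TZVP//B3LYP-D3(BJ)/ma-def2-SVP (with p functions on hydrogen) in a conductor-like polarizable continuum model of acetonitrile. The blind forecast of 20.0 kcal/mol for the barrier in electronic energy above the separated molecules at ωB97M-V/def2-TZVP//B3LYP-D3(BJ)/ma-def2-SVP (with p functions on hydrogen) in a conductor-like polarizable continuum model of acetonitrile was 4.3 kcal/mol too high.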